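`Fc1c(F)c(F)c([C:4]#[N+:8][CH2-:7])c(F)c1F.C[C:5](C(F)(F)F)=[O:6]`

C4-C5 and C7-O6 are the bonds to be made in `Fc1c(F)c(F)c([C:4]#[N+:8][CH2-:7])c(F)c1F.C[C:5](C(F)(F)F)=[O:6]>>C[C@:5]1(C(F)(F)F)[C:4](c2c(F)c(F)c(F)c(F)c2F)=[N:8][CH2:7][O:6]1`. As drawn, from left to right, this step is a 1,3-dipolar cycloaddition of a nitrile ylide to a carbonyl group. The drawing shows no bond lost outright, and no atom leaves its partner; C5-O6 drops to a single bond. Two molecules stand on the left. In the nitrile ylide, a pentafluorophenyl ring is attached at C4, a triple bond joins C4 to N8, and a single bond joins N8 to C7, a carbon with two hydrogens. Formal charges are drawn on this chain: plus on N8, minus on C7. The other molecule is a ketone. Its carbonyl carbon C5 is double-bonded to O6 and bears a methyl group and a trifluoromethyl group. One molecule stands on the right, a five-membered ring whose members are C4, C5, O6, C7 and N8: three carbons, one oxygen and one nitrogen. It carries no formal charge. Between C4 and N8 the product has a double bond, the one multiple bond of the ring. C5 is bonded to four different partners, namely C4, O6, the methyl group and the trifluoromethyl group, and the product is drawn as a single stereoisomer with this carbon as its stereocentre. C7 is a ring methylene group between O6 and N8. Each reaction energy is taken between the separate, relaxed molecules of the two sides; one set of geometries, optimised at B3LYP-D3(BJ)/def2-SVP, serves both levels; the comparison is of electronic energies in the gas phase. At B3LYP/def2-SVP this step's reaction energy is -49.0 kcal/mol; at B3LYP-D3(BJ)/def2-SVP it is -57.8 kcal/mol: the reaction energy shifts by -8.8 kcal/mol. For this class (66 counted steps), shifts run from -8.9 kcal/mol to -5.2 kcal/mol in eight cases of ten, with a median of -7.1 kcal/mol; this step is among those counted and lies inside that span. On a further step of the class, the class's rule gives that step's reaction energy at B3LYP-D3(BJ)/def2-SVP as the one at B3LYP/def2-SVP less 7.1 kcal/mol, usually to within 1.9 kcal/mol, as far as that span reaches from the median; what the margin covers is the shift's spread among the counted steps, not the error of either level. For this step the rule yields -49.0 kcal/mol less 7.1 kcal/mol, that is -56.1 kcal/mol, against -57.8 kcal/mol at B3LYP-D3(BJ)/def2-SVP, 1.7 kcal/mol away, inside the margin; without the median shift the two values lie 8.8 kcal/mol apart.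

How often such an estimate holds was counted on some computed cases of the class; for further cases it may hold less often.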